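The structures of `FC(F)[CH2:6][OH:7].C/[CH:8]=[N:9]/c1ccc(Cl)cc1>>FC(F)[CH:6]=[O:7].C[CH2:8][NH:9]c1ccc(Cl)cc1` show a difluoromethyl group, the hydroxyl oxygen O7 and the hydrogen H6 on C6, while C8 carries a methyl group and a double bond to N9, and N9 carries a phenyl ring with chlorine para to it. The step drawn here, read from left to right, is an uncatalysed transfer of two hydrogens from an alcohol to an imine. The H6-C6 and O7-H7 bonds break, the H6-C8 and H7-N9 bonds form, C6-O7 rises to a double bond and C8-N9 drops to a single bond.

The forecaster reasoned that no metal, acid or base activates the step and that both hydrogens must move in one synchronous event. It argued that the difluoromethyl group should make the hydrogen on C6 a poorer hydride donor. It reasoned that the chlorine-bearing aryl group should make N9 a weaker base. It expected the aryl conjugation with the imine to be partly lost at the transition state. The forecaster concluded that these effects should raise the barrier. The forecaster assumed that carbonyl and imine hydrogenations would release similar amounts of energy. It expected the difluoromethyl group to disfavour the carbonyl product. It expected the aryl imine to give up conjugation that the amine would only partly retain. The forecaster concluded that the step should cost energy.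

For what follows, energies are given in electronic energy at ωB97M-V/def2-TZVP//B3LYP-D3(BJ)/def2-SVP in the gas phase and a barrier is counted from the separated molecules, unless something else is named. The step has to clear a 28.7 kcal/mol barrier in electronic energy above the separated molecules at ωB97M-V/def2-TZVP//B3LYP-D3(BJ)/def2-SVP in the gas phase. The blind forecast of 42.0 kcal/mol for the barrier in electronic energy above the separated molecules at ωB97M-V/def2-TZVP//B3LYP-D3(BJ)/def2-SVP in the gas phase proved 13.3 kcal/mol too high.

The first correction yields a 27.2 kcal/mol barrier in electronic energy with zero-point energy above the separated molecules at ωB97M-V/def2-TZVP//B3LYP-D3(BJ)/def2-SVP in the gas phase. The enthalpy of activation is the enthalpy of the transition state minus that of the starting point. This step shows a 26.5 kcal/mol barrier in enthalpy above the separated molecules at ωB97M-V/def2-TZVP//B3LYP-D3(BJ)/def2-SVP in the gas phase. The free-energy count comes to a 40.1 kcal/mol barrier in free energy (harmonic, 1 atm) above the separated molecules at ωB97M-V/def2-TZVP//B3LYP-D3(BJ)/def2-SVP in the gas phase. The treatment of the low modes gives a 41.1 kcal/mol barrier in free energy (low modes after Grimme, 1 atm) above the separated molecules at ωB97M-V/def2-TZVP//B3LYP-D3(BJ)/def2-SVP in the gas phase. The molar standard state then yields a 38.2 kcal/mol barrier in free energy (harmonic, 1 M) above the separated molecules at ωB97M-V/def2-TZVP//B3LYP-D3(BJ)/def2-SVP in the gas phase. Its low-mode counterpart is a 39.2 kcal/mol barrier in free energy (low modes after Grimme, 1 M) above the separated molecules at ωB97M-V/def2-TZVP//B3LYP-D3(BJ)/def2-SVP in the gas phase.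

So far the count has started from the separated molecules. The two partners also form a complex, and this minimum at the reactant end of the path is a second starting point. The count from there gives a 37.9 kcal/mol barrier in electronic energy above the complex of the two partners at ωB97M-V/def2-TZVP//B3LYP-D3(BJ)/def2-SVP in the gas phase. Its free-energy counterpart is a 37.1 kcal/mol barrier in free energy (harmonic, 1 atm) above the complex of the two partners at ωB97M-V/def2-TZVP//B3LYP-D3(BJ)/def2-SVP in the gas phase. Counted from the complex of the two partners the barrier in electronic energy at B3LYP-D3(BJ)/def2-SVP in the gas phase is 14.5 kcal/mol higher than counted from the separated molecules. The depth of the complex is no sharp number here: in a double-zeta basis close partners borrow each other's basis functions, and that lowers both the complex and the transition state by a few kcal/mol against the separated molecules.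

As to the energy of the whole step, the blind forecast of 6.0 kcal/mol for the reaction energy in electronic energy between the separate, relaxed molecules of the two sides at ωB97M-V/def2-TZVP//B3LYP-D3(BJ)/def2-SVP in the gas phase proved 3.7 kcal/mol too high. The step has a reaction energy of 2.3 kcal/mol in electronic energy between the separate, relaxed molecules of the two sides at ωB97M-V/def2-TZVP//B3LYP-D3(BJ)/def2-SVP in the gas phase. The path shows a reaction energy of 7.8 kcal/mol in electronic energy between the minima at the two ends of the path at ωB97M-V/def2-TZVP//B3LYP-D3(BJ)/def2-SVP in the gas phase. The same path also has a reaction energy of 7.9 kcal/mol in electronic energy between the minima at the two ends of the path at B3LYP-D3(BJ)/def2-SVP in the gas phase.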